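`[CH:4]#[N+:3][S-:1].C1C[C:7](=[O:2])C1`

Two bonds have to be made, C4-O2 and S1-C7, in the reaction `[CH:4]#[N+:3][S-:1].C1C[C:7](=[O:2])C1>>C1C[C:7]2(C1)[S:1][N:3]=[CH:4][O:2]2`. The step drawn here, read from left to right, is a 1,3-dipolar cycloaddition of a nitrile sulfide to a carbonyl group. The nitrile sulfide `[CH:4]#[N+:3][S-:1]` is a chain of three heavy atoms. C4 carries one hydrogen and a triple bond to N3; N3 bears the formal positive charge and a single bond to S1; S1 stands at the end of the chain and bears the formal negative charge. That hydrogen is the only substituent on the chain. The carbonyl partner is cyclobutanone, `C1C[C:7](=[O:2])C1`, a four-membered ring of carbon atoms. C7 is its carbonyl carbon, double-bonded to O2 and joined to two methylene groups of the ring, and the remaining methylene group links those two. The reacting atoms of the chain are its two ends, and the drawing pairs them crosswise with the carbonyl group: the carbon end, C4, bonds to the carbonyl oxygen, O2, and the sulfur end, S1, bonds to the carbonyl carbon, C7. No bond breaks outright in this step. C4-N3 drops to a double bond, and O2-C7 drops to a single bond. The product `[CH:4]1=[N:3][S:1][C:7]2(CCC2)[O:2]1` holds a new five-membered ring of C4, N3, S1, C7 and O2. This ring shares C7 with the four-membered ring, so C7 is now a spiro centre bearing S1 and O2. C4 now bears O2 beside its hydrogen, and the formal charges on N3 and S1 are gone. On geometries from B3LYP-D3(BJ)/def2-SVP throughout: electronic energies in the gas phase, with barriers from the separated molecules. Between M06-2X/def2-TZVP and ωB97M-V/def2-TZVP this step's barrier moves by -1.3 kcal/mol: from 10.3 kcal/mol to 9.0 kcal/mol. That move has a median of -1.9 kcal/mol in its class (35 steps computed alike) and runs from -2.6 kcal/mol to -1.4 kcal/mol in eight of ten: this step lies over the upper end of that span. In eight of ten or more of these steps the class's median, added to the barrier at M06-2X/def2-TZVP, gave the barrier at ωB97M-V/def2-TZVP to within 0.7 kcal/mol: on a next step of the class computed alike allow for that much. This step's own sum, 8.4 kcal/mol, misses its barrier at ωB97M-V/def2-TZVP by 0.6 kcal/mol: within the allowance; that allowance is the span's longer side: a step can lie beyond the nearer end of the span and within the allowance; taken as it is, the barrier at M06-2X/def2-TZVP misses that at ωB97M-V/def2-TZVP by 1.3 kcal/mol; this step is one of the 35 steps counted.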